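`[Pd+:4]<-1<-2(<-[CH:2](=[CH2:5]1)C(OC)=O)([c:1]1c3nc(SCc4ccc(c(c4)F)F)sc3cc(c1)C(F)(F)F)<-[P:3](C)(CCC[P:6]2(C)C)C`

Start with what stays the same on both sides of the step: the propane chain between P3 and P6, the methyl ester on C2, the trifluoromethyl group, and the thiazole ring with its difluorobenzyl thioether. Here is the step: `[Pd+:4]<-1<-2(<-[CH:2](=[CH2:5]1)C(OC)=O)([c:1]1c3nc(SCc4ccc(c(c4)F)F)sc3cc(c1)C(F)(F)F)<-[P:3](C)(CCC[P:6]2(C)C)C>>[Pd+:4]<-12<-3(<-[P:3](CCC[P:6]3(C)C)(C)C)<-[c:1]3([CH2:5][C@@H:2]2C(=O)OC)c2c(cc([cH]31)C(F)(F)F)sc(n2)SCc1ccc(F)c(c1)F`. What happens here is the shift of an aryl carbon from cationic palladium to a bound alkene. An arrow in the drawing shows a ligand atom that lends electrons to the metal, and neighbouring carbons with arrows are held side-on as one unit. The source of the energies and structures is OrbMol v2 (a neural network potential). What sits on the metal? At the start Pd4 bears bis(dimethylphosphino)propane. Beside it you see the aryl carbon C1 and the alkene C2-C5. The whole is a singly charged cation, computed without a counterion. At the start C1 stands across Pd4 from P3, at the end C2 from P6; rearranged forms were left out. At the start the alkene already lies near the plane of the other ligands, and the cost of turning it from an upright form is not counted. As drawn, C1-C5 forms, Pd4-C5 breaks and Pd4-C1 loosens. The ring that moved stays on Pd4 at the end, side-on through C1 and its neighbour.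

The forecaster saw the drawing, the kind of step, the method and a note on the starting form, and no number. The forecaster took the metal for a cationic square-plane under a compact, strongly donating chelate whose methyl groups added little crowding. It reasoned that the phosphorus across from the aryl carbon had already weakened that bond somewhat, and that little rotation stood between the alkene and the shifting arrangement, which argued for a modest barrier. It judged that attack at the terminal C5 left the metal on C2 beside the ester, the favoured orientation for an electron-poor alkene, with the carbonyl stabilising the new metal-carbon bond. The aryl group, it thought, migrated with its ring turned roughly perpendicular to the plane, using its pi system to ease the shift. Against that, the trifluoromethyl group and the fused thiazole ring made the aryl less nucleophilic, the fused ring added some bulk beside C1, and strong phosphine donation made the cation less electrophilic, which pushed its estimate upward. It expected the trade of an alkene pi bond for a carbon-carbon sigma bond, with the ring carbons moving in to fill the vacant site, to run clearly downhill. It placed the saddle point fairly early to middling, with the aryl carbon only slightly stretched from the metal.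

Now follow the bonds through the calculation, point by point. Before the step C1-C5 is 2.62 Å, at the transition state 2.02 Å, after the step 1.52 Å. The guess of 2.07 Å for C1-C5 in the transition structure lay 0.05 Å too long. Pd4-C1 is 2.05 Å before the step and 2.14 Å at the saddle. The guess for Pd4-C1 in the transition state, 2.11 Å, was 0.03 Å too short. At the transition state Pd4-C5 measures 2.36 Å; it is 2.38 Å before the step and 2.74 Å after the step. At the saddle point C2-C5 measures 1.42 Å; it is 1.36 Å before the step and 1.52 Å after the step. Pd4-C2 is 2.14 Å at the saddle and 2.09 Å after the step. What of the phosphorus atoms? Before the step Pd4-P3 is 2.40 Å, at the transition state 2.31 Å, after the step 2.27 Å, while Pd4-P6 passes from 2.27 Å before the step to 2.30 Å in the transition structure and to 2.38 Å after the step. The angle P3-Pd4-P6 moves from 88° through 89° in the transition state to 90°.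

OrbMol v2 aims to copy ωB97M-V/def2-TZVPD, and a small network trained at this level on similar steps corrected the electronic energies. What does the step cost? Counting starts at the starting minimum, in gas-phase electronic energy. The answer is a 6.8 kcal/mol barrier. The barrier is that of one starting conformer. The guess for the barrier, 14.0 kcal/mol, came out 7.2 kcal/mol too high. The end lies 17.6 kcal/mol below the start, which leaves 24.4 kcal/mol for the reverse step. The forecast of -17.0 kcal/mol for the end minus the start came out 0.6 kcal/mol too high.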